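How far along its path does the saddle point of this step lie, and does the step go with the others of its class?

Good question, and we can take it slowly. Let us begin at the reactant end of the path, before any bond has started to change. The reaction as drawn is `C[SiH:6](C)[C:3](c1cccnc1)=[O:5]>>C[SiH:6](C)[O:5][C:3]c1cccnc1`. As drawn, from left to right, this step is a 1,2-shift of silicon from carbon to oxygen in an acylsilane.

Now look at the reactant atom by atom. C3 is a carbonyl carbon. It carries O5 by a double bond, and it has two other neighbours: Si6 and a carbon of a pyridine ring. Si6 has four neighbours as drawn: C3, two methyl groups and one hydrogen. O5 has C3 as its one neighbour.

The ring deserves a moment too. It has six ring atoms, one of them nitrogen. The ring carbon that carries the carbonyl group is separated from that nitrogen by one ring carbon.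

Now go across to the product side and compare. There O5 stands between Si6 and C3, with a single bond to each. C3 is drawn with two bonds, one to O5 and one to the ring carbon. Si6 still carries its two methyl groups and its hydrogen, and the pyridine ring is still attached to C3.

So what has to change? Read the two structures side by side, and the list of bonds is short. Si6-O5 forms. Si6-C3 breaks. C3-O5 drops to a single bond. That makes one bond formed and one bond broken, and both of them belong to Si6. The three atoms make a chain at each end of the path: C3 is the middle atom of the chain in the reactant, and O5 is the middle atom in the product.

The reacting atoms are therefore Si6, C3 and O5, with the two methyl groups and the hydrogen on Si6 and the pyridine ring on C3.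

Counted from the minimum at the reactant end of the path, the energies are electronic, at B3LYP-D3(BJ)/def2-SVP in the gas phase; how far a bond has come is measured by the share made of its change in Wiberg bond order from end to end of the path. 36.3 kcal/mol is the barrier, +30.1 kcal/mol the reaction energy. At the saddle point Si6-O5 measures 1.86 Å (bond order 0.42) and Si6-C3 measures 2.05 Å (bond order 0.49). At the saddle point the two forming and breaking bonds have come 52% of their way on the mean; its class, 56 steps computed alike, has a median of 53%, with eight of ten from 50% to 61%: this step lies inside that span. Of these steps the half with a reaction energy of +31.7 kcal/mol or under has its saddle points at a median of 51%, the other half at 57%: in this class the bonds have come less far at the saddle points of the less uphill steps; this step is of the less uphill half. Three classes computed alike, in the order of their median reaction energies, each with that median and with the median of how far the bonds have come at its saddle points: 33 steps of the kind a transfer of two hydrogens from a dihydroarene to an alkene, drawn as one step: -39.0 kcal/mol, 40%; 617 steps of the kind a hetero-Diels-Alder reaction of a diene with a heterodienophile: -15.4 kcal/mol, 43%; this step's own class, 56 steps: +31.7 kcal/mol, 53%. In this step's class the bonds have come within 8 points of the class's median in eight of ten or more of the steps: so much to allow for on a next step of the class; less far the less uphill that next step is. With the geometries unchanged, a better level, ωB97M-V/def2-TZVP, gives this step a barrier of 29.2 kcal/mol and a reaction energy of +23.4 kcal/mol. At ωB97M-V/def2-TZVP the median reaction energy for this step's class would be about +25 kcal/mol in place of +31.7 kcal/mol.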